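`c1no[c:1](=[O:3])[nH:7]1`

Question: for the shift of H7 from N7 to O3 in `[O:3]=[c:1]1[nH:7]cno1`, giving `O[c+]1[n-]cno1`, how high is the barrier, how long are the two changing bonds to hydrogen at the transition state, and where along the path does that transition state lie?

On seeing the structures, the forecaster thought of a hydrogen shift within one molecule, from the ring nitrogen across the carbonyl carbon to the oxygen outside the ring. As drawn, N7 and O3 are both bonded to C1. N7-H7 breaks and O3-H7 forms. The reacting atoms N7, C1, O3 and H7 then make up a ring of four atoms at the transition state. The labelled reaction is `c1no[c:1](=[O:3])[nH:7]1>>c1no[c+:1]([OH:3])[n-:7]1`.

The forecaster reasoned that the hydrogen would have to stay attached to the molecule while moving only one atom over. It reasoned that the angle at the carbonyl carbon would then be very acute, and that the hydrogen could not reach the oxygen along the direction of a lone pair. The forecaster argued that the pi system of the carbonyl group would have to be rearranged in the same motion, so it expected a costly shift. The forecaster thought that the five-membered ring would give some help through added delocalization in the product, and it expected a barrier a little below that of an open-chain amide. For the geometry, the forecaster pictured the hydrogen roughly midway between the two heteroatoms. Both partial bonds should then be stretched beyond their equilibrium lengths, with the hydrogen essentially shared. The forecaster assumed nearly equal bond orders for the two partial bonds and a product of moderately greater energy than the reactant, so it expected a central transition state.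

Now the calculation, geometry before energy. On the course of the shift, the path has a single stage, and along the path N7-H7 and O3-H7 change together. The starting structure has N7-H7 measuring 1.01 Å at the reactant end of the path, and the shift ends with O3-H7 measuring 0.97 Å at the product end of the path. Between these, the calculation gives 1.40 Å for O3-H7 and 1.32 Å for N7-H7 at the transition state.

How far each bond has changed is a matter of bond orders; by bond order is meant the Wiberg bond order in the IAO basis, by charge the IAO charge, at B3LYP-D3(BJ)/def2-SVP. The saddle point shows an N7-H7 bond order of 0.47 at the transition state and an O3-H7 bond order of 0.33. In terms of progress, on average the two forming and breaking bonds stand at 44% of their change in bond order. The two bonds of the skeleton take part as well: the calculation gives an O3-C1 bond order of 1.39 and a C1-N7 bond order of 1.26.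

The energies need a convention: barriers are counted from the minimum at the reactant end of the path; unless something else is named they are given in electronic energy, in the gas phase, at ωB97M-V/def2-TZVP//B3LYP-D3(BJ)/def2-SVP. For the height of the saddle point, the calculation gives a barrier of 55.5 kcal/mol in electronic energy above the minimum at the reactant end of the path at ωB97M-V/def2-TZVP//B3LYP-D3(BJ)/def2-SVP in the gas phase. For the two tautomers, it gives a reaction energy of 7.4 kcal/mol in electronic energy between the minima at the two ends of the path at ωB97M-V/def2-TZVP//B3LYP-D3(BJ)/def2-SVP in the gas phase.

The verdicts, guess by guess. On the barrier: the blind forecast of 40.0 kcal/mol for the barrier in electronic energy above the minimum at the reactant end of the path at ωB97M-V/def2-TZVP//B3LYP-D3(BJ)/def2-SVP in the gas phase came out 15.5 kcal/mol too low. On the bond to oxygen: the blind forecast of 1.30 Å for O3-H7 at the transition state came out 0.10 Å too short, which counts as a hit. On the bond to nitrogen: the forecast of 1.32 Å for N7-H7 came out exactly right, which counts as a hit. On the place of the transition state along the path: the blind forecast that the transition state would be central holds: this is a central transition state.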